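Question: for the rearrangement `C=[C:3]=[CH:4][C:8](C)(C)[C:7](C)=O>>C=[C:3]1[C@@H:4]([C:7](C)=O)[C:8]1(C)C`, what did a forecast made from the structures alone say about the barrier, the changing bonds and the position of the transition state, and what does the calculation give?

The forecaster could see the two drawn structures, the list of bonds that change, and the name of the method and medium. It could see no energy, no distance and no bond order. The reactant `C=[C:3]=[CH:4][C:8](C)(C)[C:7](C)=O` carries an allene whose inner carbon is C3 and whose neighbouring carbon C4 is bonded to the quaternary carbon C8. C8 bears two methyl groups and the acetyl carbon C7. In the product `C=[C:3]1[C@@H:4]([C:7](C)=O)[C:8]1(C)C` the atoms C3, C4 and C8 make a three-membered ring with a methylene group outside it on C3, and the acetyl group sits on C4. Read from the drawings, C8-C7 breaks, C7-C4 forms, C8-C3 forms, and C4-C3 drops to a single bond. The four reacting atoms make a ring of four at the transition state.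

The forecaster reasoned that the acetyl carbon would have to bridge its old and its new carbon, partly bonded to both. It expected the carbonyl group to help by taking up electron density from the breaking bond. It thought that a bridging carbon with two partial bonds, with a ring closing alongside, should make the step demanding, and it guessed the barrier on that reasoning. The forecaster pictured both bonds to C7 as stretched at the transition state, and it expected the forming one to be somewhat the longer of the two. With the ring-closing bond only partly made, the forecaster judged that the transition state should be central.

Now the calculation, geometry before energy. The saddle point shows C8-C3 at 2.22 Å and C7-C4 at 1.55 Å and C8-C7 at 1.77 Å at the transition state. On the two bonds to the acetyl carbon: C7-C4 at the transition state, 1.55 Å, is shorter than C8-C7, 1.77 Å. For the electronic picture, by bond order is meant the Wiberg bond order in the IAO basis, by charge the IAO charge, at B3LYP-D3(BJ)/def2-SVP on the data set's geometries. On how far each bond has come: C7-C4 has made 81% of its change in bond order at the transition state, C8-C7 has made 40% of its change in bond order, and C8-C3 has made 38% of its change in bond order. The bond of the former allene has a bond order of 1.39 for C4-C3. Over the set, on average the three forming and breaking bonds stand at 53% of their change in bond order, and the calculation gives a synchronicity of 0.74 at the transition state. The charges at the migrating carbon and its new partner are 0.34 e on C7 at the transition state and -0.17 e on C4.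

The next question is how high the saddle point lies. For the energies, what follows is electronic energy at B3LYP-D3/TZVP in the gas phase wherever nothing else is named, with each barrier counted from the reactant as the data set optimised it on its own. The saddle point and the energies, at B3LYP-D3/TZVP, come from the RGD1 data set, which assigned the saddle point to this reaction with a trained classifier and reports no path followed from it at a DFT level; ours, on the data set's geometries, are the bond orders and charges, at B3LYP-D3(BJ)/def2-SVP. The calculation gives a 78.0 kcal/mol barrier in electronic energy at B3LYP-D3/TZVP in the gas phase (above the reactant as the data set optimised it on its own). Between the two sides it gives a 4.3 kcal/mol reaction energy in electronic energy at B3LYP-D3/TZVP in the gas phase (between the molecules of the two sides, each as the data set optimised it on its own). For the back reaction it gives a reverse barrier in electronic energy at B3LYP-D3/TZVP in the gas phase (above the product as the data set optimised it on its own) that comes to 73.7 kcal/mol.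

The verdicts come item by item. On the barrier: the blind forecast of 42.0 kcal/mol for the barrier in electronic energy at B3LYP-D3/TZVP in the gas phase (above the reactant as the data set optimised it on its own) was 36.0 kcal/mol too low. On the forming bond to the acetyl carbon: the blind forecast of 2.15 Å for C7-C4 at the transition state was 0.60 Å too long. On the breaking bond: the forecast of 2.05 Å for C8-C7 was 0.28 Å too long. On the position of the saddle point: the blind forecast that the transition state would be central holds: the saddle point is central.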